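Look at what sits on the reacting atoms in `CO[B:9](OC)[CH2:4]/[CH:7]=[CH:5]/c1cccc(C#N)c1>>CO[B:9](OC)[C@@H:5](c1cccc(C#N)c1)[CH:7]=[CH2:4]`. On the left, B9 carries two methoxy groups, each bonded through its oxygen, and its third bond goes to C4. C4 is a methylene carbon with two hydrogens. It is joined to C7, which has one hydrogen and a double bond to C5, trans as drawn. C5 has one hydrogen and a benzene ring, and that ring has a cyano group meta to the carbon bonded to C5. The reactant is an open chain of three carbons, C4, C7 and C5, with boron at the C4 end and the aryl group at the C5 end. The step drawn here, read from left to right, is a 1,3-borotropic shift of an allylboron compound. Four bonds are in play, all among B9, C4, C7 and C5. B9-C5 forms. B9-C4 breaks. C4-C7 rises to a double bond. C7-C5 drops to a single bond. No hydrogen changes place: C4 has its two, and C5 and C7 have one each, on both sides of the arrow. Boron keeps both methoxy groups, and the benzene ring and the cyano group take no part in these changes. No ring forms or opens in the step as drawn. What is new in the product: C5 now bears boron, the aryl group, one hydrogen and C7, four different groups, which makes it a stereocentre, drawn with one defined configuration. C4 is now the terminal methylene of a vinyl group on C5. Barriers from the reactant at its lowest located minimum, in electronic energy, in the gas phase, on geometries optimised at B3LYP-D3(BJ)/def2-SVP. 43.0 kcal/mol at B3LYP/def2-SVP, 40.1 kcal/mol at B3LYP-D3(BJ)/def2-SVP: this step's barrier moves by -2.9 kcal/mol between the two. Among the 47 steps of its class computed alike the median move is -2.5 kcal/mol; between -3.0 kcal/mol and -1.5 kcal/mol lie eight of ten: this step lies inside that span. What to allow for on a next step of this class computed alike: 1.0 kcal/mol around the barrier at B3LYP/def2-SVP with the class's median added, as in eight of ten or more of these steps. This step's own sum, 40.5 kcal/mol, misses its barrier at B3LYP-D3(BJ)/def2-SVP by 0.4 kcal/mol: within the allowance.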